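What happens to the isocyano group on this ring, and how high is the barrier?

Start from the reaction as drawn: `CCOc1ccc[c:9]([N+:1]#[C-:2])c1>>CCOc1ccc[c:9]([C:2]#[N:1])c1`. On the left, a benzene ring carries two groups. One is an ethoxy group, joined to the ring through its oxygen. The other is the isocyano group, which sits on the ring carbon C9. A single ring carbon bearing a hydrogen lies between C9 and the carbon that holds the oxygen, so the two groups stand meta to each other.

Now look at how the isocyano group is attached. The ring holds it through N1, and N1 is triply bonded to the terminal carbon C2. As drawn, N1 carries a formal plus charge and C2 a formal minus charge. On the right, the same two atoms appear in the opposite order: the ring holds C2, C2 is triply bonded to N1, and N1 ends the chain. Neither atom carries a formal charge there.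

Go through the two sides atom by atom. The ethoxy group and the ring are drawn the same on both sides, and so is the triple bond between the two atoms of the group. Two bonds change: C9-C2 forms and C9-N1 breaks. C9 trades N1 for C2 as its partner, and those two atoms are already bonded to each other at the start. No atom comes or leaves, so the product is an isomer of the reactant. What remains to ask is the height of the saddle point between these two structures.

Each number in a solvent rests on single points at the gas-phase geometries, in electronic energy at B3LYP-D3(BJ)/def2-SVP, and is set against the gas phase; the barrier is counted from the minimum at the reactant end of the path; up to 0.5 kcal/mol counts as about the same. The calculation finds a barrier of 42.1 kcal/mol in the gas phase. For acetonitrile, the conductor-like model raises the barrier by 0.1 kcal/mol; SMD lowers it by 0.6 kcal/mol: the first counts as about the same as in the gas phase. For toluene, the conductor-like model raises the barrier by 0.1 kcal/mol; SMD lowers it by 0.4 kcal/mol: both count as about the same as in the gas phase. Between the two solvents in the conductor-like model the barrier differs by 0.0 kcal/mol, which counts as about the same. By charge is meant the IAO charge. The labelled atoms are the ring carbon C9, the nitrogen N1 of the isocyano group and its terminal carbon C2, and the bonds that change at them are C9-C2, which forms, and C9-N1, which breaks. Signs aside, the labelled atoms bear about as much charge at the transition state as at the reactant end of the path. Of every 100 steps computed alike whose labelled atoms bear about as much charge, signs aside, at the transition state, acetonitrile in the conductor-like model lowers the barrier in 54, leaves it about the same in 33 and raises it in 13: this step is one of the 33 with about the same barrier; in SMD acetonitrile lowers this step's barrier.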